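The step to read is `CCC[C-:1]([N+:2](C)=[CH2:3])[CH:6]=[C:7](C)[CH3:4]>>CCC/[C:1]([N:2](C)[CH3:3])=[CH:6]/[C:7](C)=[CH2:4]`. C3 is a methylene end, double-bonded as drawn to N2, which bears a methyl group and the formal positive charge. C1 bears the formal negative charge and a propyl group, and it links N2 to C6. C6 is double-bonded to C7, which carries two methyl groups. C4 is one of these, and H4 sits on it.

The drawing fixes what has to change. H4-C3 forms and H4-C4 breaks. C4-C7 rises to a double bond and C6-C1 rises to a double bond, while C7-C6 drops to a single bond and N2-C3 drops to a single bond. The step drawn here, read from left to right, is a [1,6] shift of hydrogen from a methyl group, cis to the dipole on the far carbon of the vinyl group, to the methylene end of a vinyl azomethine ylide, giving an N-methyl-1-aminodiene.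

How high is the climb for H4 to pass between these two carbons? Does its height stay put when the kind of energy changes, and from where is it counted?

What follows is electronic energy at ωB97M-V/def2-TZVP on geometries from B3LYP-D3(BJ)/def2-SVP in the gas phase, with each barrier counted from the reactant at its lowest located minimum, wherever nothing else is named. The climb to the saddle point comes out as a barrier of 8.3 kcal/mol at ωB97M-V/def2-TZVP//B3LYP-D3(BJ)/def2-SVP in the gas phase, in electronic energy, above the reactant at its lowest located minimum.

What does the vibrational correction do to that figure? The calculation arrives at a barrier of 6.0 kcal/mol at ωB97M-V/def2-TZVP//B3LYP-D3(BJ)/def2-SVP in the gas phase, in electronic energy with zero-point energy, above the reactant at its lowest located minimum.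

Where does enthalpy place the saddle point? The shift then has a barrier of 5.5 kcal/mol at ωB97M-V/def2-TZVP//B3LYP-D3(BJ)/def2-SVP in the gas phase, in enthalpy, above the reactant at its lowest located minimum.

The next question concerns free energy. The free energy of activation is the free energy of the saddle point minus that of the reactant, at a stated temperature and standard state. The harmonic treatment gives a barrier of 6.3 kcal/mol at ωB97M-V/def2-TZVP//B3LYP-D3(BJ)/def2-SVP in the gas phase, in free energy (harmonic, 1 atm), above the reactant at its lowest located minimum.

How do the low modes enter? Treating them after Grimme gives a barrier of 6.2 kcal/mol at ωB97M-V/def2-TZVP//B3LYP-D3(BJ)/def2-SVP in the gas phase, in free energy (low modes after Grimme, 1 atm), above the reactant at its lowest located minimum.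

What remains is the standard state. The harmonic treatment now has a barrier of 6.3 kcal/mol at ωB97M-V/def2-TZVP//B3LYP-D3(BJ)/def2-SVP in the gas phase, in free energy (harmonic, 1 M), above the reactant at its lowest located minimum. The treatment after Grimme has a barrier of 6.2 kcal/mol at ωB97M-V/def2-TZVP//B3LYP-D3(BJ)/def2-SVP in the gas phase, in free energy (low modes after Grimme, 1 M), above the reactant at its lowest located minimum.

From where else can the climb be counted? The path has a minimum at its reactant end, and that minimum is a starting point of its own. Counted from there, the shift has a barrier of 5.8 kcal/mol at ωB97M-V/def2-TZVP//B3LYP-D3(BJ)/def2-SVP in the gas phase, in electronic energy, above the minimum at the reactant end of the path.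

Where does the step lead? It ends in the aminodiene `C=C(C)/C=C(/CCC)N(C)C`. The step shows a reaction energy of -27.2 kcal/mol at ωB97M-V/def2-TZVP//B3LYP-D3(BJ)/def2-SVP in the gas phase, in electronic energy, between the minima at the two ends of the path. The calculation also has a reaction energy of -22.7 kcal/mol at B3LYP-D3(BJ)/def2-SVP in the gas phase, in electronic energy, between the minima at the two ends of the path.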